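The structure to be treated is `Clc1c(Cl)cc2c(nc([n:10]2[C@@H:4]2[O:9][CH2:8][C@@H:1]([OH:11])[C@@H:7]([OH:3])[C@H:2]2[OH:6])Br)c1`. Begin at the benzene ring with its chlorines, fused to an imidazole ring whose carbon between the nitrogens carries bromine. Step from that imidazole ring through N10 to C4, the entry to the saturated ring, which runs C4-C2-C7-C1-C8-O9 and closes by the bond from O9 back to C4. C2, C7 and C1 each carry a hydroxyl group, through O6, O3 and O11, and C8 is a methylene. These ring atoms are the moving part. The step is a tetrahydropyran ring leaving its chair. O6 on C2 is equatorial, N10 on C4 is equatorial, O11 on C1 is equatorial and O3 on C7 is axial in the starting chair. The source of the energies and geometries is a neural network potential, OrbMol v2.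

The forecaster judged the starting chair comfortable: the large benzimidazole group and the hydroxyls on C2 and C1 sat equatorial, the axial O3 met only small hydrogens on its face, and hydroxyl contacts from O3 to O6 and O11 held the start together. Leaving it, the forecaster reasoned, meant eclipsing ring torsions on the way through a half-chair-like or envelope region. The softer ether segment C4-O9-C8 seemed to help a little, but the run of hydroxyl-bearing carbons resisted flattening and had to give up part of their hydrogen bonds at the top. The forecaster also pictured the bromine beside N10 pressing on O6 and O9 as the torsion at C4 changed, a small added penalty. That led to a barrier placed near that of a plain saturated ring of this size, perhaps a little above it. The twist-boat was thought to keep some strain yet possibly regain a hydroxyl contact and ease the axial placement of O3, and the end was accordingly placed moderately above the start.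

The calculation then traces the path. The two minima are a chair and a twist-boat. The potential imitates ωB97M-V/def2-TZVPD. In the chair the ring's puckering amplitude is 0.57 Å, at the top 0.58 Å, in the twist-boat 0.74 Å. A turn about C1-O11 comes with the motion. Counting starts at the starting minimum, with gas-phase electronic energy. The computation gives a climb of 9.1 kcal/mol to the saddle point. The barrier comes from a single initial conformer. The second minimum sits 5.5 kcal/mol above the first. The profile also gives 3.6 kcal/mol for the reverse step. Set against the forecast, the verdicts read as follows. For the barrier the forecast was 10.5 kcal/mol, 1.4 kcal/mol too high. For the end minus the start the guess, 5.5 kcal/mol, equals what was computed. The scope of the answer remains to be stated. Whether this chair is the lower of the two was not computed. The opposite chair lies beyond this step and was not computed.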